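The question is which bonds change between which atoms in the step `C[C@@:1]1([CH:2]=O)[CH:5]=[CH:7][CH:8]=[C:4]1Oc1ccccc1>>C[C:1]1=[CH:5][CH:7]=[CH:8][C@:4]1(Oc1ccccc1)[CH:2]=O`, and what barrier the calculation gives for it. The reacting atoms all belong to one carbocycle or are attached to it. C1 is a ring carbon that carries a methyl group and a formyl group, whose carbonyl carbon is C2; C1 bears no hydrogen and is the stereocentre of the reactant as drawn. Its neighbour C4 carries a phenoxy group through the ether oxygen and has a double bond to C8. Its other neighbour, C5, bears hydrogen and has a double bond to C7. C7 and C8 each bear hydrogen and are joined by a single bond, and this completes the five-membered ring C1, C5, C7, C8, C4.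

The step drawn here, read from left to right, is a [1,5]-sigmatropic shift of an acyl group around a cyclopentadiene ring.

The group that shifts is the formyl group, attached through C2. The C2-C1 bond breaks and the new bond C2-C4 forms, so the formyl group leaves C1 for the neighbouring ring carbon C4. Within the ring, C1-C5 rises to a double bond and C8-C7 rises to a double bond, while C4-C8 drops to a single bond and C7-C5 drops to a single bond. The phenoxy group stays on C4 and the methyl group stays on C1. In the product `C[C:1]1=[CH:5][CH:7]=[CH:8][C@@:4]1([CH:2]=O)Oc1ccccc1`, C4 is the saturated ring carbon and the new stereocentre, bearing both the phenoxy group and the formyl group, and the ring double bonds are now C1-C5 and C8-C7.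

Barriers from the reactant at its lowest located minimum, in electronic energy, in the gas phase, on geometries optimised at B3LYP-D3(BJ)/def2-SVP. Between B3LYP-D3(BJ)/def2-SVP and B3LYP-D3(BJ)/def2-TZVP this step's barrier moves by +0.4 kcal/mol: from 23.8 kcal/mol to 24.2 kcal/mol. Over 60 steps of the class, computed alike, that change has a median of +0.3 kcal/mol; its middle eight tenths run from -0.4 kcal/mol to +1.1 kcal/mol: this step lies inside that span. A small median move, +0.3 kcal/mol: on a next step of this class computed alike allow for 0.8 kcal/mol around the barrier at B3LYP-D3(BJ)/def2-SVP with the median added: so near the sum came to the barrier at B3LYP-D3(BJ)/def2-TZVP in eight of ten or more of these steps. For this step the sum is 24.1 kcal/mol and the barrier at B3LYP-D3(BJ)/def2-TZVP 24.2 kcal/mol: 0.1 kcal/mol apart, within the allowance.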